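Which bonds have to be made and broken in `C[N-:9][N+:1]#[C:4]C(F)(F)F.N#C/[CH:2]=[CH:8]\C#N>>C[N:9]1[N:1]=[C:4](C(F)(F)F)[C@@H:2](C#N)[C@H:8]1C#N`? Two bonds form, C4-C2 and N9-C8, and C2-C8 drops to a single bond. No bond breaks, and every atom on the left stands on the right as well.

What does each reactant bring to those bonds? The reactant `C[N-:9][N+:1]#[C:4]C(F)(F)F` offers a chain of three atoms, N9, N1 and C4. N9 carries the methyl group and a formal negative charge. N1 carries a formal positive charge and is tied to C4 by a triple bond. C4 carries the trifluoromethyl group. The reactant `N#C/[CH:2]=[CH:8]\C#N` offers two carbons, C2 and C8, joined by a double bond. Each of them bears one hydrogen and one cyano group, and the two cyano groups are drawn cis.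

Which end of the chain meets which carbon? C4 is joined to C2, and N9 is joined to C8. The two alkene carbons are alike as drawn, and their labels merely record which end meets which.

What ring does this make? The product `C[N:9]1[N:1]=[C:4](C(F)(F)F)[C@@H:2](C#N)[C@H:8]1C#N` has a five-membered ring. Going round it, one meets N9, N1, C4, C2 and C8, and C8 closes back onto N9.

What has become of the rest of the drawing? The formal charges on N9 and N1 are gone from the product. N9 is now a neutral ring nitrogen that still carries its methyl group. The carbon-nitrogen triple bond of the chain is drawn as a double bond in the ring, and this is the one double bond the ring has. C4 keeps the trifluoromethyl group. C2 and C8 each keep their hydrogen and their cyano group, and both are drawn as stereocentres in the product.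

How high is the barrier of this step?

Each number in a solvent rests on single points at the gas-phase geometries, in electronic energy at B3LYP-D3(BJ)/def2-SVP, and is set against the gas phase; the barrier is counted from the complex of the two partners; up to 0.5 kcal/mol counts as about the same. In the calculation this step has a barrier of 5.7 kcal/mol in the gas phase. In the conductor-like model acetonitrile lowers the barrier by 2.1 kcal/mol and toluene lowers it by 1.1 kcal/mol. In SMD acetonitrile lowers the barrier by 1.7 kcal/mol and toluene lowers it by 0.3 kcal/mol: the second counts as about the same as in the gas phase. Between the conductor-like model and SMD the barrier differs most for toluene: by 0.8 kcal/mol, SMD's being the higher. By charge is meant the IAO charge. The labelled atoms are N9, N1, C4, C2 and C8 as drawn: C4-C2 and N9-C8 form at them, and C2-C8 drops to a single bond. At the transition state the labelled atoms bear 0.17 e less charge, signs aside, than at the reactant end of the path. In every 100 steps computed alike whose labelled atoms bear over 0.10 e less charge, signs aside, at the transition state, acetonitrile in the conductor-like model lowers the barrier in 31, raises it in 34 and leaves it about the same in 35: this step belongs to the 31 with the lower barrier; in SMD acetonitrile lowers this step's barrier.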